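`Cl[B:1](Cl)[CH2:5]/[CH:2]=[CH:4]/C1CCCC1`

Start with the reactant as drawn. The boron B1 carries two chlorines and sits on the methylene carbon C5. Next to C5 comes C2, which is double-bonded to C4, and C4 carries a cyclopentyl ring and one hydrogen. The cyclopentyl ring has five carbons and no double bond. The step as drawn is `Cl[B:1](Cl)[CH2:5]/[CH:2]=[CH:4]/C1CCCC1>>Cl[B:1](Cl)[C@H:4](C1CCCC1)[CH:2]=[CH2:5]`.

The step drawn here, read from left to right, is a 1,3-borotropic shift of an allylboron compound.

Two drawn bonds count here: B1-C4 forms and B1-C5 breaks. Along the carbon chain, C5-C2 gains double-bond character and C2-C4 drops to a single bond. In the product C4 holds the boron, the cyclopentyl ring and a hydrogen besides C2, and C5 is the methylene end of a terminal double bond.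

The forecaster pictured the empty orbital on boron overlapping the pi system, with C2 as the hinge. It reasoned that the two chlorines would feed lone-pair density into that orbital and make the boron a weaker partner for the alkene. The forecaster argued that the terminal double bond of the product should be less stable than the internal one of the reactant. That uphill balance should pull the transition state toward the product side, so the forecaster judged it late. The forecaster assumed a cyclic shift with the breaking of B1-C5 and the forming of B1-C4 coupled, and the two bonds were expected to change together. One smooth stage would then be expected, with no intermediate and no shoulder on the path. The forecaster concluded that the ease of such a shift, the damping by the chlorines and the uphill balance would settle the barrier.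

Now to the path in the calculation. Energies are given in electronic energy at B3LYP-D3(BJ)/def2-SVP in the gas phase and a barrier is counted from the minimum at the reactant end of the path, unless something else is named. For how far each bond has changed, the bond orders are of Wiberg's kind, in the IAO basis. The two bonds to watch along the path are B1-C4 and B1-C5. The point at 26% of the stretch of the path in which the bonds change has an electronic energy at B3LYP-D3(BJ)/def2-SVP in the gas phase of 12.8 kcal/mol above the minimum at the reactant end of the path, with 2.41 Å for B1-C4 (bond order 0.18), 1.58 Å for B1-C5 (0.93).

Where does the transition state lie? The transition state is reached at 63% of the stretch of the path in which the bonds change.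

How far have B1-C4 and B1-C5 come there? The point at 63% of the stretch of the path in which the bonds change has an electronic energy at B3LYP-D3(BJ)/def2-SVP in the gas phase of 23.3 kcal/mol above the minimum at the reactant end of the path, with 1.74 Å for B1-C4 (bond order 0.65), 1.87 Å for B1-C5 (0.55). The blind forecast that the transition state would be late does not hold: early or late is judged here by the bond orders: on average the two forming and breaking bonds have come 56% of their way at the transition state (early under 40%, late over 60%), which makes it central; the place on the way, in per cent of the stretch, is a second measure.

How high is the climb? The calculation gives a barrier that comes to 20.6 kcal/mol in electronic energy above the minimum at the reactant end of the path at ωB97M-V/def2-TZVP//B3LYP-D3(BJ)/def2-SVP in the gas phase. The path's own figure is a barrier that comes to 23.3 kcal/mol in electronic energy above the minimum at the reactant end of the path at B3LYP-D3(BJ)/def2-SVP in the gas phase. The blind forecast of 21.0 kcal/mol for the barrier in electronic energy above the minimum at the reactant end of the path at B3LYP-D3(BJ)/def2-SVP in the gas phase was 2.3 kcal/mol too low.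

And the sequence of the two bonds? B1-C4 is further along than B1-C5 at the transition state. B1-C4 is half changed at 55% of the stretch of the path in which the bonds change, and B1-C5 is half changed at 66% of that stretch. The blind forecast that the two bonds would change together along the path has the numbers leaning against it: they put B1-C4 ahead, though not by enough on every measure for a firm call.

As for the profile, the forecast that the path would run in one stage holds: along the path the bonds change in one stage.

One more look at B1-C4 and B1-C5. The point at 97% of the stretch of the path in which the bonds change has an electronic energy at B3LYP-D3(BJ)/def2-SVP in the gas phase of 11.4 kcal/mol above the minimum at the reactant end of the path, with 1.57 Å for B1-C4 (bond order 0.94), 2.56 Å for B1-C5 (0.12). At 97% of that stretch the path is not yet at its end: the energy there lies 9.4 kcal/mol above the minimum at the product end of the path. The step has a reaction energy of 2.0 kcal/mol in electronic energy between the minima at the two ends of the path at B3LYP-D3(BJ)/def2-SVP in the gas phase.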